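Let us start from the structures alone. On the board we write `C/[CH:6]=[N:9]/[CH:1]=O>>C[C:6]#[N:9].O=[CH2:1]`. The forecaster thought of a single molecule coming apart into two in one concerted motion.

Before following that thought, we read the drawing. On the left, C6 carries a methyl group and H6 and is doubly bonded to N9, and N9 is singly bonded to the formyl carbon C1. On the right stand `C[C:6]#[N:9]` and `[CH2:1]=O`. So C1-H6 forms, C6-H6 breaks and C1-N9 breaks, while C6-N9 goes from the double bond as drawn to the triple bond as drawn. The reacting atoms H6, C6, N9 and C1 make a ring of four atoms at the transition state.

The forecaster reasoned that a four-centre hydrogen shift should be unfavourable for its orbitals and intrinsically expensive. It argued that two stable closed-shell products should pull the barrier down. It also thought that the carbonyl oxygen should make C1 a reasonable acceptor for the arriving hydrogen. The lone pair on N9 was thought to help push C1-N9 apart. The forecaster concluded that the cost of the four-centre geometry should outweigh these helps. It pictured H6 shared between C6 and C1, and it expected C1-N9 to be stretched at the saddle point. The forecaster reasoned that cleavage and formation should run in synchrony, and it concluded that the transition state should sit centrally on the path.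

Now we need energies. The level is ωB97M-V/def2-TZVP//B3LYP-D3(BJ)/def2-SVP in the gas phase and the energies are given in electronic energy, unless something else is named; a barrier is counted from the minimum at the reactant end of the path. For this step the calculation gives a barrier in electronic energy above the minimum at the reactant end of the path at ωB97M-V/def2-TZVP//B3LYP-D3(BJ)/def2-SVP in the gas phase that comes to 73.2 kcal/mol. The blind forecast of 58.0 kcal/mol for the barrier in electronic energy above the minimum at the reactant end of the path at ωB97M-V/def2-TZVP//B3LYP-D3(BJ)/def2-SVP in the gas phase came out 15.2 kcal/mol too low. For the step as a whole we have a reaction energy of 10.0 kcal/mol in electronic energy between the minima at the two ends of the path at ωB97M-V/def2-TZVP//B3LYP-D3(BJ)/def2-SVP in the gas phase. On its shape, the path runs in one stage.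

Let us go to the geometry and take the new partner of H6. The optimised structures have C1-H6 at 1.12 Å at the product end of the path and C1-H6 at 1.39 Å at the transition state. The forecast of 1.40 Å for C1-H6 came out 0.01 Å too long, which counts as a hit. Across the ring, the bond to the formyl carbon comes with C1-N9 at 1.39 Å at the reactant end of the path and C1-N9 at 1.86 Å at the transition state. The forecast of 1.75 Å for C1-N9 came out 0.11 Å too short, which counts as a hit. On the side that H6 is leaving we find C6-H6 at 1.11 Å at the reactant end of the path and C6-H6 at 1.44 Å at the transition state. C1-H6 at the transition state, 1.39 Å, is shorter than C6-H6, 1.44 Å.

Lengths are one measure, and we want a second one on the board. By bond order is meant the Wiberg bond order in the IAO basis, by charge the IAO charge, at B3LYP-D3(BJ)/def2-SVP. The two bonds to H6 come as C1-H6 with a bond order of 0.44 at the transition state and C6-H6 with a bond order of 0.35. The two bonds to N9 come as C1-N9 with a bond order of 0.46 and C6-N9 with a bond order of 2.20. Let us write the charges next to these, each atom at both points. The migrating atom has H6 with a charge of 0.11 e at the reactant end of the path and H6 with a charge of 0.02 e at the transition state. The carbon it departs from has C6 with a charge of 0.09 e at the reactant end of the path and C6 with a charge of 0.16 e at the transition state.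

How far has each bond come? C1-H6 has made 48% of its change in bond order, and C6-H6 has made 62% of its change in bond order. C1-N9 has made 59% of its change in bond order. C6-H6 and C1-N9 are about equally far along at the transition state. The three forming and breaking bonds have made 56% of their change in bond order on average at the transition state. As for where the saddle point sits on the path, the blind forecast that the transition state would be central holds: this is a central transition state.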